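`Cl[C:7]#[N+:6][O-:9].C=CCN1C(=O)[CH:4]=[CH:2]C1=O`

Two new bonds to make: C7-C4 forms and O9-C2 forms, and nothing breaks outright. In the same step C7-N6 goes from triple to double and C4-C2 drops to a single bond. The whole change as drawn: `Cl[C:7]#[N+:6][O-:9].C=CCN1C(=O)[CH:4]=[CH:2]C1=O>>C=CCN1C(=O)[C@H:4]2[C:7](Cl)=[N:6][O:9][C@H:2]2C1=O`.

One molecule is `Cl[C:7]#[N+:6][O-:9]`, a chain of three heavy atoms, C7, N6 and O9, with a chlorine on the C7 end. C7 has two neighbours, chlorine and N6. As drawn, N6 carries the positive formal charge and O9 the negative one.

The other molecule is `C=CCN1C(=O)[CH:4]=[CH:2]C1=O`, built on a five-membered imide ring. Going round that ring: the nitrogen, a carbonyl carbon, C4, C2, the second carbonyl carbon, and back to the nitrogen. C4 and C2 each carry one hydrogen and each has a carbonyl carbon as its neighbour in the ring. The ring nitrogen carries an allyl group, whose own terminal double bond lies outside the reacting atoms. Read as a drawing, the two ends of the ring double bond have identical surroundings, so the labels alone tell C4 from C2 here.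

The reacting atoms C7, N6, O9, C2 and C4 make a ring of five atoms at the transition state, and the same five atoms make the new ring of the product, `C=CCN1C(=O)[C@H:4]2[C:7](Cl)=[N:6][O:9][C@H:2]2C1=O`. That product has two five-membered rings sharing the C4 and C2 edge. In the new ring, O9 sits between N6 and C2, and the chlorine stays on C7, whose neighbours are now chlorine, N6 and C4. The formal charges are gone. Both carbonyl groups stay in the imide ring, each still attached to its ring carbon, and C4 and C2 each keep their hydrogen. The allyl group stays on the ring nitrogen, with its terminal double bond intact.

As drawn, this reaction is a 1,3-dipolar cycloaddition of a nitrile oxide to an alkene; a card of that class is counted over 54 such reactions that we have computed ourselves, each with a path that joins its two ends; all of them pair a nitrile oxide with a doubly activated cyclic alkene. At ωB97M-V/def2-TZVP//B3LYP-D3(BJ)/def2-SVP in the gas phase, all energies are electronic; a barrier counts from the separated molecules. From 5.1 kcal/mol to 12.6 kcal/mol run the middle eight tenths of the card's barriers; the median of all is 7.4 kcal/mol. Tried on its own members, each left out in turn, the median of the others misses the calculated barrier by 2.3 kcal/mol on the mean; 56% of these estimates lie within two kcal/mol. The card's estimate for this reaction, made without it, comes to 7.5 kcal/mol. Its calculated barrier is 5.4 kcal/mol. Against the card's middle eight tenths this barrier lies inside the span. The estimate came out 2.1 kcal/mol too high, a miss about as large as the card's mean error of 2.3 kcal/mol. At the saddle point, C7-C4: between 2.11 Å and 2.24 Å in eight of ten of the card's reactions, 2.16 Å by the card's estimate, 2.25 Å in the calculation; O9-C2: between 2.20 Å and 2.38 Å in eight of ten of the card's reactions, 2.29 Å by the card's estimate, 2.38 Å in the calculation. As judged by how far its bonds have changed, the saddle point is early.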